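For the bonds that form and break, we put the whole step on the board: `[CuH:4]<-1<-2(<-[CH:1](COC[C@@H]3[C@H](CCN(C)C3)c3ccc(cc3)Cl)=[CH2:3]2)<-[P](C(C)C)(C(C)C)CC[P]1(C(C)C)C(C)C>>[Cu:4]<-1(<-[P](C(C)C)(C(C)C)CC[P]1(C(C)C)C(C)C)[CH2:3][CH2:1]COC[C@@H]1[C@H](CCN(C1)C)c1ccc(cc1)Cl`. As the drawing has it, C1-H4 forms while Cu4-H4 and Cu4-C1 break. We circle Cu4, H4, C1 and C3 and treat the rest of the molecule as a passenger.

We look at the metal next. In the starting complex Cu4 bears bis(diisopropylphosphino)ethane. Both phosphorus atoms of that chelate hold Cu4 in a five-membered ring, H4 sits on Cu4, and the alkene C1-C3 holds the metal side-on. C3 is the terminal methylene. C1 carries an ether arm that leads to a six-membered ring, and that ring has a methyl group on its nitrogen and a chlorophenyl group on carbon. The ring also has two stereocentres, at the carbons holding the ether arm and the chlorophenyl group. In the end form, Cu4 keeps its two phosphorus atoms and sits on C3, and C1 is a methylene in the new alkyl chain. The step is an insertion of an alkene into a copper-hydrogen bond that leaves copper on the end carbon.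

The drawing leaves us some questions. Which way round does the hydrogen add, and does the calculation choose that? The drawing set the direction of addition, the calculation did not choose it, and the direction with Cu4 on C1 is not part of this account. Does the hydride go for another group of the molecule first? Whether the hydride would take another group of the molecule first was not examined. Which spin state do we assign? All three points were computed as singlets.

The origin of geometries and energies is a neural network potential, OrbMol v2; the potential was trained to reproduce ωB97M-V/def2-TZVPD, and a small network, taught at that level on copper hydride insertions that leave copper on the inner carbon and on like steps at other metals, but on none that leave copper on the end carbon, corrected both geometries and energies.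

We begin the shape with the two bonds to copper. In the first minimum Cu4-H4 is 1.58 Å, at the saddle point 1.60 Å. In the first minimum Cu4-C1 is 2.13 Å, at the transition state 2.09 Å. Then we turn to the carbons. C1-C3 is 1.37 Å in the first minimum and 1.43 Å in the transition state. At the transition state C1-H4 stands at 1.65 Å. No bond lengths are given for the end, as too few were checked.

Now we write the energies beside the shapes. Barriers are counted from the first minimum, as gas-phase electronic energy. Going forward, the step has a barrier of 7.7 kcal/mol. One initial conformer underlies the barrier. Counted from the start, the final form is 12.9 kcal/mol lower. We also put up a return barrier of 20.6 kcal/mol. Zero-point energy is missing from the electronic energies, and a hydrogen moves in this step.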